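Question: for the addition of `C=CC[N+:4](=[CH2:8])[O-:6]` to `C[C:3](C(F)(F)F)=[CH2:1]`, follow the path to the product and say where the transition state lies and how high the barrier is.

The reacting atoms form a ring of five atoms at the transition state: C8, N4 and O6 from one partner, C1 and C3 from the other, and the arrangement is endo. Endo and exo go by the alkene's methyl group here, and not by its trifluoromethyl group. In the first partner N4 carries a formal positive charge, is drawn with a double bond to the methylene carbon C8, and holds O6 with its formal negative charge; an allyl group is the third substituent on N4. In the second partner the methylene carbon C1 is doubly bonded to C3, which bears a methyl group and a trifluoromethyl group. The product is `C=CC[N:4]1[CH2:8][CH2:1][C@@:3](C)(C(F)(F)F)[O:6]1`, a saturated ring in which the formal charges are gone. Two bonds form. C8-C1 forms between the two methylene carbons. O6-C3 forms between the oxygen and the substituted carbon. C8-N4 drops to a single bond. C1-C3 drops to a single bond as well. The allyl double bond is drawn the same on both sides and takes no part.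

Three things are open. How far apart do the ends of the two partners stand at the reactant end of the path, and what is the energy there? Where on the path does the transition state come? How high is the barrier?

Two conventions are needed for the answers. As to energies, unless something else is named, an energy here is an electronic energy at B3LYP-D3(BJ)/def2-SVP in the gas phase, and a barrier is counted from the complex of the two partners. As to the bonds, by bond order is meant the Wiberg bond order in the IAO basis.

Start at the reactant end and look at the two gaps that have to close, the one between C8 and C1 and the one between O6 and C3. In the calculation, 3% into the stretch of the path in which the bonds change, the electronic energy at B3LYP-D3(BJ)/def2-SVP in the gas phase stands at 4.2 kcal/mol above the complex of the two partners; C8-C1 is 2.74 Å long (bond order 0.07), O6-C3 is 2.50 Å long (0.06).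

Next comes the position of the saddle point. On the computed path the transition state comes at 46% of the stretch of the path in which the bonds change, and judged by how far the bond changes have come, the transition state is early. As for the course as a whole, the path runs in one stage.

How far along does each of the two new bonds reach the midpoint of its change? For the carbon-carbon bond, C8-C1 is half changed at 51% of the stretch of the path in which the bonds change. For the carbon-oxygen bond, O6-C3 is half changed at 60% of that stretch.

Now move to the product side of the saddle point and look again at the same two contacts, their lengths and their bond orders, and at the energy. There, 74% into the stretch of the path in which the bonds change, the electronic energy at B3LYP-D3(BJ)/def2-SVP in the gas phase stands at 0.3 kcal/mol below the complex of the two partners; C8-C1 is 1.74 Å long (bond order 0.84), O6-C3 is 1.90 Å long (0.62).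

What remains is the height of the saddle point itself. The optimised structures give a 12.3 kcal/mol barrier in electronic energy above the complex of the two partners at B3LYP-D3(BJ)/def2-SVP in the gas phase. A single-point energy on the same geometries yields a 16.1 kcal/mol barrier in electronic energy above the complex of the two partners at ωB97M-V/def2-TZVP//B3LYP-D3(BJ)/def2-SVP in the gas phase.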